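`c1(ccc(C2CC[N:6](CC=2)CCC(c2ccc(Cl)cc2)=O)cc1)Cl.[CH3:8][Br:5]`

We have two bonds on the board, N6-C8 and C8-Br5, and the reaction as drawn carries those labels: `c1(ccc(C2CC[N:6](CC=2)CCC(c2ccc(Cl)cc2)=O)cc1)Cl.[CH3:8][Br:5]>>O=C(CC[N@@+:6]1([CH3:8])CC=C(c2ccc(Cl)cc2)CC1)c1ccc(Cl)cc1.[Br-:5]`. N6-C8 forms and C8-Br5 breaks. The substrate carries a six-membered ring. N6 is a member of that ring with three carbon neighbours; in the product it has four, and it bears a formal positive charge. C8 is the methyl carbon of the bromomethane, and the bromine stands alone in the products as bromide. As drawn, the step is a displacement of halide from an alkyl halide by a tertiary amine.

How high is the saddle point between these two sides? If several numbers answer that, what kind of energy and what zero belongs to each?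

Before we write any energy on the board, one convention: the measure is gas-phase electronic energy, from the separated molecules, unless noted. The source of both geometries and energies is a neural network potential named OrbMol v2. For our saddle point the calculation shows a barrier of 21.1 kcal/mol in electronic energy above the isolated molecules. One starting conformer stands behind the barrier.

Now the kind of energy. Our free energies treat the low modes after Grimme: each vibration's entropy lies between that of a harmonic oscillator and that of a free rotor, the softer the vibration the closer to the rotor, while zero-point energy and enthalpy stay harmonic. On the scale of free energy (298 K, 1 atm, Grimme's treatment of low modes), the barrier from the separated molecules stands 13.7 kcal/mol higher than in electronic energy. The same saddle point then carries a barrier of 34.8 kcal/mol in free energy above the separate molecules.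

From where do we count? With two partners we have two zeros on the board: the isolated molecules, and the minimum that the two partners form with each other. The electronic barrier is 6.4 kcal/mol higher from the two partners' complex than from the separated molecules. Written out, the saddle point stands at a barrier of 27.5 kcal/mol in electronic energy above the two partners' complex. In free energy we arrive at a barrier of 29.1 kcal/mol in free energy above the complex of the two partners. The potential imitates ωB97M-V/def2-TZVPD.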